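`[Rh+2:2]<-1<-2<-3<-4(<-[cH]5[cH]4[cH]1[cH-]2[cH]53)([O:6]C(C(C)(C)C)=[O:1])<-[n:3]1c(cc(-c2cc3c(ccc(Br)c3)o2)nc1O)-c1[cH:5]cc(C)s1`

On both sides of this step the pyrimidine nitrogen N3 stays on Rh2, and the bromobenzofuran, the hydroxyl group and the thiophene methyl ride along untouched. Let us put the whole change on the board: `[Rh+2:2]<-1<-2<-3<-4(<-[cH]5[cH]4[cH]1[cH-]2[cH]53)([O:6]C(C(C)(C)C)=[O:1])<-[n:3]1c(cc(-c2cc3c(ccc(Br)c3)o2)nc1O)-c1[cH:5]cc(C)s1>>[Rh+2:2]<-1<-2<-3<-4<-5([c:5]6cc(C)sc6-c6cc(nc([n:3]56)O)-c5oc6ccc(Br)cc6c5)(<-[O:6]=C([OH:1])C(C)(C)C)<-[cH]5[cH-]1[cH]2[cH]4[cH]35`

What happens here is a carbon-hydrogen cleavage at rhodium in which a bound carboxylate takes the hydrogen. By the drawing, Rh2-C5 and H5-O1 form, and C5-H5 breaks. A neural network potential named OrbMol v2 produced both energies and geometries. We read the metal first: at the start Rh2 bears cyclopentadienyl and pivalate, and N3 holds there as well. O6 is the atom that ties the pivalate on, and O1 is its carbonyl oxygen. At the start C5 is within reach of Rh2, a contact that is not drawn.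

The forecaster had a note on the starting form, the drawing and the kind of step, and no number. It read the start as well advanced, with O1 left as a strong internal base and the carbon-hydrogen bond already pre-activated, and it pictured a late, ion-pair-like proton shuttle that needed little reorganisation. The bare ring donated less than a permethylated one and kept the metal electrophilic, while the electron-rich pivalate accepted a proton well, and it took both as reasons for a modest barrier. Against that it weighed the stabilised agostic minimum, which had to be partly given up, and a thiophene position that was not especially acidic, since the methyl group added electron richness but no acidity. For the end it set the new metal-carbon bond, the chelate and the strong oxygen-hydrogen bond against the carbon-hydrogen loss and a neutral carbonyl that was a weaker ligand than carboxylate, and it settled on a mildly downhill step. At the transition state it pictured Rh2-C5 as nearly formed and C5-H5 as substantially stretched.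

Now the calculation goes up on the board, and we walk it atom by atom, starting at the carbon the metal is reaching for. Before the step Rh2-C5 is 2.50 Å, at the transition state 2.21 Å, after the step 2.02 Å, and the guess of 2.16 Å for Rh2-C5 at the saddle point ended up 0.05 Å too short. Next we follow the hydrogen on its way across. Before the step C5-H5 is 1.08 Å, at the saddle point 1.27 Å, and the guess for C5-H5 at the saddle point, 1.36 Å, was 0.09 Å too long. At the transition state H5-O1 is 1.40 Å, after the step 0.98 Å, and the angle C5-H5-O1 is 165° in the transition state. Then we check the atoms that hold the metal in place. Rh2-O6 is 2.06 Å at the saddle point, against 2.02 Å before the step and 2.13 Å after the step, and Rh2-N3 keeps the value 2.10 Å from start to end. The angle O6-Rh2-C5 measures 100° at the transition state, and the angle N3-Rh2-C5 goes from 78° at the saddle to 78° after the step.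

That leaves the energies, and we write down what stands behind them first. OrbMol v2 approximates ωB97M-V/def2-TZVPD, and a small network trained at this level on like steps corrected its electronic energies. The complex carries a single positive charge, with no counterion. The scale is gas-phase electronic energy, from the starting form. We land on a saddle point 6.5 kcal/mol above the start. The barrier is that of one initial conformer. The barrier counts from the form with a free carboxylate arm, not from the chelate, and the guess for the barrier, 9.0 kcal/mol, lay 2.5 kcal/mol too high. At the end the acid sits on the metal through O6, and C5 and N3 form the chelate. The step ends 15.1 kcal/mol below its start, and the guess of -3.0 kcal/mol for the end minus the start turned out 12.1 kcal/mol too high. Electronic energies include no zero-point energy, while a hydrogen moves in this step.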